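At the reactant end of the path, before any bond has started to change, the whole system is one small neutral molecule, and the reaction as drawn takes it to an open-chain isomer: `C[C@@H:1]1[O:6][CH:2]=[C:3]1C(F)F>>C/[CH:1]=[C:3](\C(F)F)[CH:2]=[O:6]`. As drawn, from left to right, this step is a four-electron ring opening of a 2H-oxete.

The ring of the reactant holds four atoms. Read round in order, they are C1, O6, C2 and C3, with C3 bonded back to C1. C1 is the saturated ring carbon: it carries one hydrogen and a methyl group, and it is a stereocentre with its configuration drawn. O6 is the ring oxygen, bonded to C1 and to C2. C2 carries one hydrogen and is joined to C3 by the one double bond of the ring. C3 carries no hydrogen; its substituent is a difluoromethyl group, with both fluorines on the carbon attached to C3. The two carbon substituents therefore stand on neighbouring ring atoms, C1 and C3, and C2 is the one reacting carbon that bears nothing beyond hydrogen.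

The product is an open-chain aldehyde. Its reacting atoms form the chain C1, C3, C2, O6, in which C2 and O6 make up the formyl group attached to C3. C3 bears the formyl group and the difluoromethyl group, and C1 bears the methyl group and its hydrogen. The double bond of the product is drawn with a defined geometry: the methyl group and the difluoromethyl group stand on the same side of it, the methyl group and the formyl group on opposite sides.

Four bonds change between these two structures. O6-C1 breaks. O6-C2 rises to a double bond, the carbonyl of the aldehyde. C3-C1 rises to a double bond. C2-C3 drops to a single bond. Each of the three bonds that change in order joins two atoms already bonded in the reactant. The methyl group, the difluoromethyl group and the hydrogens on C1 and C2 stay on the atoms that carry them at the reactant end, and the carbon skeleton stays intact.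

At B3LYP-D3(BJ)/def2-SVP in the gas phase: electronic energies, counted from the minimum at the reactant end of the path; a bond's progress is the share made of its change in Wiberg bond order between the path's two ends. 22.1 kcal/mol up to the saddle point, -24.4 kcal/mol from end to end of the path. The saddle point in numbers: O6-C1 2.02 Å (bond order 0.49). 49%: so far the breaking bond has come at the saddle point; over 209 steps of the class, computed alike, the median is 48%, and the middle eight tenths run from 45% to 57%: this step lies inside that span. These steps split at their median reaction energy, -27.6 kcal/mol: the more downhill half has its saddle points at a median of 48%, the other half at 50%: 2 points apart, the more downhill half the less far along, but step by step the tie is weak (a correlation of +0.23 between reaction energy and progress; under +0.50): in this class the two halves do not part clearly; this step is of the less downhill half. Taken class by class, 87 classes computed alike: the classes' saddle points lie at a median of 27% in the third with the most downhill median reaction energies (-107.9 kcal/mol to -31.5 kcal/mol), 39% in the middle third, 51% in the third at the uphill end (-9.5 kcal/mol to +39.7 kcal/mol); this step's class, at -27.6 kcal/mol, belongs to the middle third; for related steps textbooks know this direction, the more downhill the earlier the saddle point, as the Hammond postulate. A next step of this step's class has 9 points to allow for around the class's median: eight of ten or more of its steps keep within that.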